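`[Au+:6]<-1(<-[CH:5]#[C:1]1CN[C:3](=[O:4])c1c2cc(F)ccc2nc(-c2ncccc2)c1)<-[C:2]1N(CCN1c1c(C)cc(cc1C)C)c1c(C)cc(C)cc1C>>[Au:6](<-[C:2]1N(c2c(cc(cc2C)C)C)CCN1c1c(C)cc(C)cc1C)/[CH:5]=[C:1]1/[O:4][C:3](c2c3c(ccc(c3)F)nc(-c3ccccn3)c2)=[NH+]C1`

Begin at the pyridine ring at the far end of the drawing. It is bonded to a quinoline, whose benzene ring bears fluorine, and the nitrogen-containing ring of that quinoline bears the amide carbon C3. C3 holds O4 and the amide nitrogen, a methylene group links that nitrogen to C1, and C1 is triply bonded to the terminal carbon C5, which brings us to Au6. An arrow shows a ligand atom that lends electrons to the metal, and arrows from neighbouring carbons stand together for one side-on hold. At the start Au6 holds a dimesityl imidazolidinylidene carbene. The whole bears a single positive charge overall, and no counterion was included. What happens here is the attack of an amide oxygen on an alkyne bound to gold. As drawn, C1-O4 forms, and Au6-C1 breaks. OrbMol v2 (a neural network potential) yielded both energies and geometries. In the end structure, C5 carries Au6, and the new five-membered ring holds C1, O4, C3, the nitrogen and the methylene carbon.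

The forecaster was given the drawing, the kind of step, the method and a note on the starting form, and no number. The forecaster reasoned that the cationic gold held both alkyne carbons and drew electron density out of the triple bond, while the strongly donating saturated carbene tempered this pull only a little. It judged that the mesityl wings shielded the metal without reaching C1 much and added little strain. O4 looked well placed for a five-membered closure onto C1, and the short methylene tether seemed to ask for little reorganisation. The quinoline with its pyridyl group was taken to help carry the positive charge developing on the forming ring, which argued for a low barrier. For the saddle point the forecaster pictured gold slipping toward C5 and, in an exothermic closure of early-to-middle character, an oxygen-carbon distance still long. For the product it weighed a poorer hold on the charge in the gas phase against a strong gold-carbon sigma bond, a new carbon-oxygen bond and a triple bond turned double, and it settled on a clearly downhill step.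

The calculation is best read from the forming bond outward. At the saddle point C1-O4 is 2.00 Å, after the step 1.47 Å. The forecast of 2.05 Å for C1-O4 at the saddle point came out 0.05 Å too long. Au6-C1 goes from 2.27 Å through 2.65 Å in the transition state to 2.91 Å. The forecast of 2.70 Å for Au6-C1 at the transition state was 0.05 Å too long. The remaining atoms of the reacting unit move along with these. Au6-C5 is 2.22 Å before the step, 2.10 Å at the saddle point and 2.04 Å after the step. The angle Au6-C5-C1 passes from 77° before the step to 101° at the saddle and to 119° after the step. C5-C1 goes from 1.22 Å before the step to 1.26 Å at the saddle point and to 1.31 Å after the step. OrbMol v2 was fitted to ωB97M-V/def2-TZVPD; a small network taught at that level on like steps corrected its electronic energies. O4-C3 is 1.21 Å before the step, 1.24 Å in the transition state and 1.29 Å after the step. Barriers are counted from the starting minimum, as gas-phase electronic energy. The path begins with a climb of 11.4 kcal/mol to the saddle point. One starting conformer stands behind the barrier. The forecast of 11.0 kcal/mol for the barrier proved 0.4 kcal/mol too low. The second minimum sits 1.2 kcal/mol below the first. For end minus start the guess stood at -14.0 kcal/mol, 12.8 kcal/mol too low.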